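Which bonds have to be made and broken in the step `N#Cc1ccc([C:2](=[O:5])[N-:6][N+:1]#[C:9]c2ccccc2)cc1>>N#Cc1ccc(-[c:2]2[o:5][c:9](-c3ccccc3)[n:1][n:6]2)cc1`?

The step drawn here, read from left to right, is a ring closure of an N-acyl nitrile imine to a 1,3,4-oxadiazole.

The bond to be made is C9-O5, between the carbon at the end of the nitrile imine unit and the carbonyl oxygen. No two atoms bonded on the left come apart on the right, so what gives way as drawn is multiple bonding. C2-O5, the carbonyl double bond of the reactant, drops to a single bond. C9-N1, drawn triple in the reactant, drops to a double bond in the product's ring written with localised bonds. N6-C2, drawn single in the reactant, rises to a double bond in that same writing. The reactant is one open-chain molecule with two formal charges on neighbouring atoms, minus on N6 and plus on N1. C2, the carbonyl carbon, bears a phenyl ring with a cyano group in the para position, and C9 bears an unsubstituted phenyl group. The product is one neutral molecule, an oxadiazole, a five-membered ring with no formal charge on any atom. The new bond joins the two ends of the chain that runs from O5 through C2, N6 and N1 to C9, and those atoms make up the ring. O5, a terminal oxygen in the reactant, is the ring oxygen in the product.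

Both reaction energies are differences between the reactant and the product, each at its lowest located minimum, product side less reactant side; throughout this class one molecule becomes another; energies, geometries and harmonic frequencies alike come from B3LYP-D3(BJ)/def2-SVP, gas phase; free energies are for ideal gases at 298.15 K, each species at 1 atm. In electronic energy the reaction energy is -31.1 kcal/mol, in free energy -27.6 kcal/mol: this step's correction comes to +3.5 kcal/mol. Zero-point energy and thermal enthalpy give +0.7 kcal/mol of the correction, the entropy term +2.8 kcal/mol. Leaving the class aside and counting all 14,077 computed steps in which one molecule becomes another, none larger than 26 non-hydrogen atoms, the median correction is 0.0 kcal/mol, four in five from -1.7 kcal/mol to +2.8 kcal/mol; for a step whose class is not counted, that gives: the electronic reaction energy as it stands, margin 2.8 kcal/mol. The 134 steps counted for this class have their median correction at +3.7 kcal/mol, and four in five of the corrections lie between +3.3 kcal/mol and +4.4 kcal/mol; this step's own correction lies inside that range. On a further step of the class the estimate of the reaction energy in free energy is its electronic reaction energy plus 3.7 kcal/mol, give or take 0.7 kcal/mol, that range's farthest reach from its median; both margins are on the correction between the two kinds of energy, neither on the level's own error. Worked on this step, the rule by the count of molecules keeps -31.1 kcal/mol; computed: -27.6 kcal/mol; 3.5 kcal/mol apart, outside the count's margin of 2.8 kcal/mol. The class's rule, worked likewise: -31.1 kcal/mol plus 3.7 kcal/mol gives -27.4 kcal/mol, 0.2 kcal/mol from the computed -27.6 kcal/mol, inside the class's margin of 0.7 kcal/mol; of the two the class's rule lands nearer. For steps of this kind the more reliable ωB97M-V/def2-TZVP puts the electronic reaction energy about 9 kcal/mol lower than B3LYP-D3(BJ)/def2-SVP does, which would make it about -40 kcal/mol for this step.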